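Student: What happens to these two molecules on their way to the five-membered ring, and how high is the climb?

Tutor: Five atoms make up the ring in which the bonds change, and the drawn reaction names them: `CC(=O)[N-:6]/[N+:2](C)=[N:9]/C.C[C:1](CC#N)=[CH2:3]>>CC(=O)[N:6]1[N:2](C)[N:9](C)[CH2:3][C@:1]1(C)CC#N`. The step drawn here, read from left to right, is a 1,3-dipolar cycloaddition of an azimine to an alkene. Read along the ring and you pass N6, N2, N9, C3, C1, and back to N6.

On the left stands a chain of three nitrogens. N6 carries the acetyl group and the formal negative charge. N2, in the middle, carries a methyl group and the formal positive charge. N9, at the other end, carries a second methyl group and is joined to N2 by a double bond. On the right stands the alkene: C3 is a bare methylene end, and C1 carries a methyl group and a methylene group bearing the cyano group.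

Now compare the two sides of the drawing. N9-C3 forms and N6-C1 forms, so the two ends of the nitrogen chain are tied to the two alkene carbons. N9-N2 drops to a single bond, and C3-C1 drops to a single bond. N6 and N2 carry no formal charge in the drawn product.

The drawing leaves three matters open: the place of the transition state on the path, its height, and the energy of the whole step. What follows is electronic energy at B3LYP-D3(BJ)/def2-SVP in the gas phase wherever nothing else is named, with each barrier counted from the complex of the two partners. This step's numbers are for its exo transition state. Throughout, by bond order is meant the Wiberg bond order in the IAO basis, by charge the IAO charge.

Take the two forming bonds, N9-C3 and N6-C1: at 24% of the stretch of the path in which the bonds change the electronic energy at B3LYP-D3(BJ)/def2-SVP in the gas phase is 7.0 kcal/mol above the complex of the two partners, with N9-C3 at 2.45 Å (bond order 0.14), N6-C1 at 2.40 Å (0.11).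

Where does the transition state lie? The transition state comes at 50% of the stretch of the path in which the bonds change, and judged by how far the bond changes have come, the transition state is early.

How high does that saddle point stand? For it the calculation gives a barrier in electronic energy above the complex of the two partners at B3LYP-D3(BJ)/def2-SVP in the gas phase that comes to 10.8 kcal/mol. Beside it stands a barrier in electronic energy above the complex of the two partners at ωB97M-V/def2-TZVP//B3LYP-D3(BJ)/def2-SVP in the gas phase that comes to 15.9 kcal/mol.

Along the path the bonds change in one stage.

Past the saddle point, look again at N9-C3 and N6-C1: at 74% of the stretch of the path in which the bonds change the electronic energy at B3LYP-D3(BJ)/def2-SVP in the gas phase is 0.9 kcal/mol above the complex of the two partners, with N9-C3 at 1.81 Å (bond order 0.76), N6-C1 at 1.90 Å (0.62). At 74% of that stretch the path is not yet at its end: the energy there lies 39.6 kcal/mol above the minimum at the product end of the path. For the step as a whole, the computed result is a reaction energy in electronic energy between the minima at the two ends of the path at B3LYP-D3(BJ)/def2-SVP in the gas phase that comes to -38.7 kcal/mol.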